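`C1CC1[C:5]#[N+:8][O-:6].CC/[CH:1]=[CH:9]/C=O`

Two bonds have to be made: C5-C1 forms and O6-C9 forms. None has to be broken outright. The partners are `C1CC1[C:5]#[N+:8][O-:6]`, which carries a cyclopropyl group on C5, and `CC/[CH:1]=[CH:9]/C=O`, in which C1 bears the ethyl group and C9 the aldehyde group. C5, N8 and O6 sit in a row in one partner, and C1 and C9 are joined in the other, so the reacting atoms close a ring of five atoms. The result is `CC[C@@H:1]1[C:5](C2CC2)=[N:8][O:6][C@H:9]1C=O`.

How high is the saddle point of this step, and against what is its height counted?

A convention has to come before any energy: barriers are counted from the separated molecules; unless something else is named they are given in electronic energy, in the gas phase, at ωB97M-V/def2-TZVP//B3LYP-D3(BJ)/def2-SVP.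

What does the climb come to when the two molecules start apart? The calculation gives a barrier in electronic energy above the separated molecules at ωB97M-V/def2-TZVP//B3LYP-D3(BJ)/def2-SVP in the gas phase that comes to 11.7 kcal/mol.

What is the height when the complex of the two partners serves as the starting point? For this second starting point the answer is a barrier in electronic energy above the complex of the two partners at ωB97M-V/def2-TZVP//B3LYP-D3(BJ)/def2-SVP in the gas phase that comes to 16.8 kcal/mol.

How far apart do the two starting points lie at the level of the geometry itself? There, counted from the complex of the two partners the barrier in electronic energy at B3LYP-D3(BJ)/def2-SVP in the gas phase is 7.6 kcal/mol higher than counted from the separated molecules. One caution: in a basis of this size each partner borrows the other's basis functions once the two are close, which lowers the complex and the transition state by a few kcal/mol against the separated molecules (basis-set superposition).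

What do other levels give for the same geometries? Side by side, on the geometries optimised at B3LYP-D3(BJ)/def2-SVP, the saddle point's and those of the minima on both sides, the barrier in electronic energy above the separated molecules in the gas phase comes to 6.3 kcal/mol at B3LYP-D3(BJ)/def2-SVP, 10.3 kcal/mol at M06-2X/6-31G(d), 6.4 kcal/mol at PBE0-D3(BJ)/def2-SVP and 11.7 kcal/mol at ωB97M-V/def2-TZVP.

How does each of two of these stand against the geometry's own level? For one of them, set against B3LYP-D3(BJ)/def2-SVP, M06-2X/6-31G(d)//B3LYP-D3(BJ)/def2-SVP raises the barrier, counted from the separated molecules, by 4.0 kcal/mol, both in electronic energy in the gas phase. For the other, set against B3LYP-D3(BJ)/def2-SVP, PBE0-D3(BJ)/def2-SVP//B3LYP-D3(BJ)/def2-SVP moves the barrier, counted from the separated molecules, by 0.1 kcal/mol, which counts as about the same, both in electronic energy in the gas phase.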